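`Clc1ccc(/[CH:9]=[S+:3]/[O-:5])cc1.FC(F)(F)[C:7]#[CH:4]>>FC(F)(F)[C:7]1=[CH:4][O:5][S:3][C@@H:9]1c1ccc(Cl)cc1`

`CC(C)/[CH:9]=[S+:3]/[O-:5].FC(F)(F)[C:7]#[CH:4]>>CC(C)[C@H:9]1[S:3][O:5][CH:4]=[C:7]1C(F)(F)F`

Taken from left to right as drawn, the one reaction is a 1,3-dipolar cycloaddition of a sulfine (a thiocarbonyl oxide) to an alkyne and so is the other.

Both reactions have the same alkyne on the left-hand side, with the triple bond C7-C4, a hydrogen on C4 and a trifluoromethyl group on C7. Beside it stands in each case a sulfine, the chain C9, S3, O5, with a formal positive charge on S3 and a formal negative charge on O5. The right-hand side of each reaction is one molecule, a five-membered ring of C9, S3, O5, C4 and C7. Two bonds are new there: C9-C7 forms between the sulfine carbon and the alkyne carbon that bears the trifluoromethyl group, and O5-C4 forms between the sulfine oxygen and the alkyne carbon that bears the hydrogen. The double bond C9-S3 drops to a single bond. The triple bond C7-C4 appears as a double bond in the ring. The two formal charges are gone from the drawing, and no atom has lost a neighbour. The one group that is changed stands on C9: a 4-chlorophenyl group in the 4-chlorophenyl member, an isopropyl group in the isopropyl member. On both sides it is bonded directly to C9, an atom whose bonds change: on the left-hand side at the carbon end of the double bond to S3, on the right-hand side at the ring carbon between S3 and C7. The chlorine of the 4-chlorophenyl member stands further off, on the position of the benzene ring opposite the attachment to C9.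

The same structures, those optimised at B3LYP-D3(BJ)/def2-SVP, are used at both levels; what is compared throughout is the electronic reaction energy in the gas phase; a reaction energy is, for both members, the difference between the separate, relaxed molecules of the two sides, left-hand side subtracted from right-hand side; reaction energies are ranked with their signs, the more negative being the lower, and not ranked at 1.0 kcal/mol or less apart. Taken at B3LYP-D3(BJ)/def2-SVP, the reaction energy is -70.0 kcal/mol in the 4-chlorophenyl member's case and -75.5 kcal/mol in the isopropyl member's; the difference comes to 5.5 kcal/mol, and the lower value belongs to the isopropyl member. For the reaction energy at B3LYP-D3(BJ)/def2-TZVP the calculation returns -50.8 kcal/mol for the 4-chlorophenyl member and -54.4 kcal/mol for the isopropyl member; the isopropyl member's reaction energy is the lower of the two, by 3.6 kcal/mol. The difference, the isopropyl member's reaction energy less the 4-chlorophenyl member's, is what a formal exchange would cost or give: the isopropyl member's reaction forwards together with the 4-chlorophenyl member's backwards. The shifts from B3LYP-D3(BJ)/def2-SVP to B3LYP-D3(BJ)/def2-TZVP are +19.2 kcal/mol (the 4-chlorophenyl member) and +21.1 kcal/mol (the isopropyl member); the difference between the two changes by 1.9 kcal/mol, from -5.5 kcal/mol to -3.6 kcal/mol. For this class the count runs over 566 pairs, which draw on 461 reactions: a pair's difference changes by a median of 0.6 kcal/mol, against 18.9 kcal/mol for a reaction energy alone, both as sizes; in eight pairs out of ten the change is 1.3 kcal/mol or less; ranking is possible at B3LYP-D3(BJ)/def2-SVP for 435 pairs: at B3LYP-D3(BJ)/def2-TZVP the ranking comes out the same in 389, opposite in none, too close to call in 46; this pair is part of that count. If a further pair from the class is to be judged, the difference at B3LYP-D3(BJ)/def2-SVP serves as the estimate at B3LYP-D3(BJ)/def2-TZVP, to within 1.3 kcal/mol eight times out of ten; in 389 of the 435 ranked pairs the lower member stays the same; for a single reaction energy the median shift is 18.9 kcal/mol, two times the difference's 0.6 kcal/mol or more; the counts compare one setting with the other and give no verdict on either level. This pair: a change of 1.9 kcal/mol in the difference, outside the 1.3 kcal/mol that covers eight pairs in ten; the ranking is the same both times: the isopropyl member lies lower at B3LYP-D3(BJ)/def2-SVP and at B3LYP-D3(BJ)/def2-TZVP.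

How often such an estimate holds was counted on some computed cases of the class; for further cases it may hold less often.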